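`[CH3:8][OH:1].FC[CH:5]=[O:3]>>[CH2:8]=[O:1].FC[CH2:5][OH:3]`

`[CH3:8][OH:1].COC(C[CH:5]=[O:3])OC>>[CH2:8]=[O:1].COC(C[CH2:5][OH:3])OC`

The pair shown is made of two reactions of a single class: from left to right as drawn, an uncatalysed transfer of two hydrogens from an alcohol to a carbonyl group each time.

Both the fluoro member and the dimethoxymethyl member have methanol on the left-hand side and formaldehyde on the right-hand side. Next to the methanol stands an aldehyde, with C5 as its carbonyl carbon and O3 as its carbonyl oxygen. Next to the formaldehyde stands the primary alcohol that carries the same carbon skeleton as that aldehyde. Reading the two sides against each other, the right-hand side has the bonds H8-C5 and H1-O3, which are absent on the left-hand side, and the bonds H8-C8 and O1-H1 are gone. C8-O1 rises to a double bond, and C5-O3 drops to a single bond. One group separates the two members: a fluorine atom in the fluoro member, and in the dimethoxymethyl member a carbon bearing one hydrogen and two methoxy groups. On the left-hand side this group sits on the methylene carbon next to C5 of the aldehyde, and on the right-hand side it sits on that same methylene carbon next to C5 of the alcohol. That methylene carbon stands between the group and C5, and the group is on no atom whose bonds change.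

Which member has the lower, that is the more negative, reaction energy is said only for differences above 1.0 kcal/mol; the four reaction energies are electronic energies, computed for the gas phase; structures are not part of the comparison: reactants and products are those optimised at B3LYP-D3(BJ)/def2-SVP for both levels; for both members the reaction energy is taken between the separate, relaxed molecules of the two sides, right-hand side less left-hand side.

At B3LYP-D3(BJ)/def2-SVP the reaction energy of the fluoro member is 0.1 kcal/mol and that of the dimethoxymethyl member 4.1 kcal/mol; the fluoro member's reaction energy is the lower of the two, by 4.0 kcal/mol.

The fluoro member's reaction energy at B3LYP-D3(BJ)/def2-TZVP amounts to 1.1 kcal/mol, the dimethoxymethyl member's to 5.3 kcal/mol; the fluoro member's reaction energy is the lower of the two, by 4.2 kcal/mol.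

The difference, the dimethoxymethyl member's reaction energy less the fluoro member's, is itself a reaction energy: that of a formal exchange, the dimethoxymethyl member's reaction run forwards and the fluoro member's run backwards.

On going from B3LYP-D3(BJ)/def2-SVP to B3LYP-D3(BJ)/def2-TZVP the reaction energy of the fluoro member shifts by +1.0 kcal/mol, the one of the dimethoxymethyl member by +1.2 kcal/mol; the difference was +4.0 kcal/mol and becomes +4.2 kcal/mol: a change of 0.2 kcal/mol.

Within the class (249 counted pairs from 225 reactions), the median shift of a reaction energy is 1.0 kcal/mol in size, the median change of a difference 0.4 kcal/mol; eight in ten differences change by 0.8 kcal/mol or less; for the 157 pairs that can be ranked at B3LYP-D3(BJ)/def2-SVP, the ranking at B3LYP-D3(BJ)/def2-TZVP is the same in 146, reversed in none and too close to call in 11; this pair was itself counted.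

For one more pair from the class, carry the difference at B3LYP-D3(BJ)/def2-SVP over unchanged; eight times out of ten the difference at B3LYP-D3(BJ)/def2-TZVP lies within 0.8 kcal/mol of that; the ranking is kept in 146 of 157 ranked pairs; the 0.4 kcal/mol of a difference compares with 1.0 kcal/mol for a reaction energy on its own: at least double; the counts compare one setting with the other and give no verdict on either level.

Carried over unchanged, this pair's difference would be off by 0.2 kcal/mol, within the 0.8 kcal/mol allowed; at B3LYP-D3(BJ)/def2-SVP as at B3LYP-D3(BJ)/def2-TZVP, the lower reaction energy belongs to the fluoro member.

How often such an estimate holds was counted on some computed cases of the class; for further cases it may hold less often.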